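Start with what hangs on the reacting carbons in `CC(C)(C)O[C@@H:8]([CH:1]=[CH2:2])[O:6][C:5]#[N:7]`. C8 carries two oxygen substituents, the tert-butoxy group and the cyanate oxygen O6, and it also carries the vinyl group made of C1 and C2. The cyanate runs from O6 through C5 out to the terminal nitrogen N7. In the product `CC(C)(C)O/[CH:8]=[CH:1]\[CH2:2][N:7]=[C:5]=[O:6]` the nitrogen sits on C2, and the tert-butoxy group now stands on a double bond. Reading one drawing against the other, N7-C2 forms and O6-C8 breaks. C8-C1 and O6-C5 rise to double bonds, C1-C2 drops to a single bond and C5-N7 drops from a triple to a double bond. The reacting atoms form a ring of six atoms at the transition state.

How high is the climb, judged from the drawings alone? The forecaster reasoned that the cyanate oxygen should leave readily, since the developing negative charge could spread over the whole group as it turns into the isocyanate. It reasoned further that the lone pair of the tert-butoxy oxygen could feed electron density into C8 as the bond to O6 stretches, which should bring the barrier below that of a plain allyl cyanate. For the reaction energy, the forecaster argued that the nitrogen-bound form should be much more stable than the oxygen-bound one. It expected the new enol ether and the internal position of the alkene to add some further stabilisation.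

Before any number, the convention: what follows is electronic energy at ωB97M-V/def2-TZVP on geometries from B3LYP-D3(BJ)/def2-SVP in the gas phase wherever nothing else is named, with each barrier counted from the reactant at its lowest located minimum. For the bare climb the calculation gives a barrier in electronic energy above the reactant at its lowest located minimum at ωB97M-V/def2-TZVP//B3LYP-D3(BJ)/def2-SVP in the gas phase that comes to 12.7 kcal/mol. On that height, the blind forecast of 17.0 kcal/mol for the barrier in electronic energy above the reactant at its lowest located minimum at ωB97M-V/def2-TZVP//B3LYP-D3(BJ)/def2-SVP in the gas phase came out 4.3 kcal/mol too high. The blind forecast of -24.0 kcal/mol for the reaction energy in electronic energy between the separate, relaxed molecules of the two sides at ωB97M-V/def2-TZVP//B3LYP-D3(BJ)/def2-SVP in the gas phase came out 0.3 kcal/mol too high, which counts as a hit.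

The same saddle point can be quoted in other kinds of energy. With vibrations included in their ground state, going from electronic energy to electronic energy with zero-point energy at B3LYP-D3(BJ)/def2-SVP in the gas phase moves the barrier, counted from the reactant at its lowest located minimum, by 0.7 kcal/mol, which counts as about the same. The enthalpy of activation is the heat content of the transition state minus that of the reactant, thermal energy of motion included. Here one finds a barrier in enthalpy above the reactant at its lowest located minimum at ωB97M-V/def2-TZVP//B3LYP-D3(BJ)/def2-SVP in the gas phase that comes to 11.7 kcal/mol. Next in line stands a barrier in free energy (harmonic, 1 atm) above the reactant at its lowest located minimum at ωB97M-V/def2-TZVP//B3LYP-D3(BJ)/def2-SVP in the gas phase that comes to 13.0 kcal/mol. Treating the soft vibrations differently leaves a barrier in free energy (low modes after Grimme, 1 atm) above the reactant at its lowest located minimum at ωB97M-V/def2-TZVP//B3LYP-D3(BJ)/def2-SVP in the gas phase that comes to 12.5 kcal/mol. With the other standard state, the computed value is a barrier in free energy (low modes after Grimme, 1 M) above the reactant at its lowest located minimum at ωB97M-V/def2-TZVP//B3LYP-D3(BJ)/def2-SVP in the gas phase that comes to 12.5 kcal/mol.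

There remains the question of where the count begins. Counting from the other starting point, the calculation has a barrier in electronic energy above the minimum at the reactant end of the path at ωB97M-V/def2-TZVP//B3LYP-D3(BJ)/def2-SVP in the gas phase that comes to 12.7 kcal/mol.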